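Let us start with what you can read straight off the two drawings. The first molecule is `C[C:5](c1ccccc1)=[N+:1]=[N-:9]`. Its carbon C5 carries a methyl group and a phenyl ring, and it is joined to N1, which is joined in turn to the terminal nitrogen N9. As drawn, N1 has the positive formal charge and N9 the negative one. The second molecule is `N#C[C:6]#[CH:7]`. It has a triple bond between C6 and C7. What sits on these two carbons? C6 carries the cyano group, and C7 carries only a hydrogen. The two ends of the alkyne are different, and so are the two ends of the three-atom unit C5, N1, N9.

That gives you a fork. The three-atom unit can meet the alkyne in two orientations, and either way a ring closes. On the substituted carbon at nitrogen path, C5-C7 forms and N9-C6 forms, and the cyano-bearing carbon ends up next to nitrogen in `C[C@:5]1(c2ccccc2)[CH:7]=[C:6](C#N)[N:9]=[N:1]1`. On the substituted carbon at carbon path, C5-C6 forms and N9-C7 forms, and the cyano-bearing carbon ends up next to the carbon with the methyl and phenyl groups in `C[C@:5]1(c2ccccc2)[N:1]=[N:9][CH:7]=[C:6]1C#N`. In both products the alkyne is drawn as a double bond inside a five-membered ring, and C5 has become a carbon with four single bonds.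

Which questions are open? How long are the two new bonds at each saddle point? Does one of them run in front of the other? How high is each barrier, and how far apart do the two lie? Do the charges on the reacting atoms tell the two orientations apart?

Before you hear any word on bond progress or charge, note the convention: charges are IAO charges and bond orders are Wiberg bond orders in the IAO basis, at B3LYP-D3(BJ)/def2-SVP.

Take the substituted carbon at nitrogen path and go to its saddle point, where the reacting atoms form a ring of five atoms. The optimised structure there has 2.14 Å for C5-C7 and 2.45 Å for N9-C6 at the transition state of the substituted carbon at nitrogen path. Do the two bonds go at an equal pace? In the calculation, C5-C7 is further along than N9-C6 at the transition state of the substituted carbon at nitrogen path.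

Now turn the alkyne round. Again the reacting atoms form a ring of five atoms, and the computed geometry has 2.36 Å for C5-C6 and 2.12 Å for N9-C7 at the transition state of the substituted carbon at carbon path.

Where along the way do these saddle points lie? For that question, the transition state is early in both paths.

Now you need energies, and with them a second convention: unless something else is named, an energy here is an electronic energy at ωB97M-V/def2-TZVP on geometries from B3LYP-D3(BJ)/def2-SVP in the gas phase, and a barrier is counted from the separated molecules. How high are the two barriers from this common zero? The calculation finds that the barrier in electronic energy above the separated molecules at ωB97M-V/def2-TZVP//B3LYP-D3(BJ)/def2-SVP in the gas phase on the substituted carbon at carbon path, 8.8 kcal/mol, and that on the substituted carbon at nitrogen path, 9.6 kcal/mol, are about the same. Put as a gap, the barrier in electronic energy above the separated molecules at ωB97M-V/def2-TZVP//B3LYP-D3(BJ)/def2-SVP in the gas phase of the substituted carbon at nitrogen path and that of the substituted carbon at carbon path lie 0.8 kcal/mol apart, which counts as about the same. And the verdict is this: the substituted carbon at carbon path and the substituted carbon at nitrogen path lie too close to name a winner.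

What lies on the far side of each barrier? For the two ring products, the reaction energy in electronic energy between the separate, relaxed molecules of the two sides at ωB97M-V/def2-TZVP//B3LYP-D3(BJ)/def2-SVP in the gas phase on the substituted carbon at nitrogen path, -53.6 kcal/mol, is higher than that on the substituted carbon at carbon path, -55.4 kcal/mol.

Next, what sets the two saddle points apart in charge? Begin with C5, the carbon that bears the methyl and phenyl groups and takes part in a new bond in both orientations. Here the charge on C5 at the transition state of the substituted carbon at carbon path, 0.06 e, and that at the transition state of the substituted carbon at nitrogen path, 0.04 e, are about the same. Then look at the partner atoms. The substituted carbon at nitrogen path has N9 with a charge of -0.06 e at the transition state of the substituted carbon at nitrogen path, C7 with a charge of -0.17 e and C6 with a charge of -0.12 e. The substituted carbon at carbon path has N9 with a charge of -0.08 e at the transition state of the substituted carbon at carbon path, C6 with a charge of -0.12 e and C7 with a charge of -0.15 e.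

One thing remains for you to look at. What do the barriers come to at the level of the geometries themselves? There the barrier in electronic energy above the separated molecules at B3LYP-D3(BJ)/def2-SVP in the gas phase on the substituted carbon at carbon path, 5.8 kcal/mol, is lower than that on the substituted carbon at nitrogen path, 6.9 kcal/mol.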